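`CC(=O)c1ccc([C:3](=[O:8])[N:6](C)[SiH3:2])cc1`

Start with nothing but the drawing. N6 carries a methyl group, the silyl silicon Si2 and the carbonyl carbon C3. C3 carries O8 and a benzene ring, and that ring bears an acetyl group at the position opposite C3. The reaction as drawn is `CC(=O)c1ccc([C:3](=[O:8])[N:6](C)[SiH3:2])cc1>>CC(=O)c1ccc(/[C:3]([O:8][SiH3:2])=[N:6]\C)cc1`. The step drawn here, read from left to right, is a 1,3-shift of a silyl group from nitrogen to oxygen. Si2-O8 forms and Si2-N6 breaks. N6-C3 rises to a double bond, and C3-O8 drops to a single bond.

What could be claimed before any calculation? The forecaster pictured a cyclic migration of silicon from N6 to O8. The forecaster expected one concerted stage with no intermediate. The forecaster reasoned that the two bonds at silicon would change simultaneously. The forecaster argued that the effects of the acetyl group would roughly cancel. The forecaster assumed that the cost of rearranging the atoms at silicon would govern the barrier. The forecaster reasoned that the reactant should be strongly stabilised and the product less so; it concluded that the transition state should lie late on the path.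

Now the calculation. What follows is electronic energy at B3LYP-D3(BJ)/def2-SVP in the gas phase wherever nothing else is named, with each barrier counted from the minimum at the reactant end of the path. Charges are IAO charges and bond orders are Wiberg bond orders in the IAO basis.

How high is the crest that Si2 must cross on its way from N6 to O8? The calculation finds a barrier in electronic energy above the minimum at the reactant end of the path at B3LYP-D3(BJ)/def2-SVP in the gas phase that comes to 12.0 kcal/mol. Beside that stands a barrier in electronic energy above the minimum at the reactant end of the path at ωB97M-V/def2-TZVP//B3LYP-D3(BJ)/def2-SVP in the gas phase that comes to 10.3 kcal/mol. The blind forecast of 25.0 kcal/mol for the barrier in electronic energy above the minimum at the reactant end of the path at B3LYP-D3(BJ)/def2-SVP in the gas phase came out 13.0 kcal/mol too high.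

Does anything sit on the way from N6 to O8, an intermediate perhaps, or a second crest? The blind forecast that the path would run in one stage holds: the path runs in one stage.

Where along the path does the crest stand, counted by the bonds and nothing else? The transition state lies at 48% of the stretch of the path in which the bonds change. The blind forecast that the transition state would be late does not hold: judged by how far the bond changes have come, the transition state is central.

Is the oxygen gained at the same pace as the nitrogen is lost, or does one bond run ahead? Si2-O8 is half changed at 42% of the stretch of the path in which the bonds change, and Si2-N6 is half changed at 51% of that stretch. The blind forecast that the two bonds would change together along the path has the numbers leaning against it: they put Si2-O8 ahead, though not by enough on every measure for a firm call.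

What do the distances at Si2 look like on the way over, and how much of each bond is there? At 50% of the stretch of the path in which the bonds change the electronic energy at B3LYP-D3(BJ)/def2-SVP in the gas phase is 11.9 kcal/mol above the minimum at the reactant end of the path, with Si2-O8 at 1.91 Å (bond order 0.48), Si2-N6 at 2.03 Å (0.45).

And toward the close of the stretch, how much of Si2-N6 is left? At 99% of that stretch the energy is 5.7 kcal/mol, with Si2-O8 at 1.74 Å (bond order 0.70), Si2-N6 at 2.54 Å (0.13). The calculation arrives at a 4.7 kcal/mol reaction energy in electronic energy between the minima at the two ends of the path at B3LYP-D3(BJ)/def2-SVP in the gas phase.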